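In the reaction `C[S@@:4](=[O:8])[CH2:6][CH:3]1CCCC1>>C[S:4][OH:8].C1CC[C:3](=[CH2:6])C1`, H3-O8 forms, H3-C3 breaks and C6-S4 breaks. As drawn, from left to right, this step is a sulfoxide syn elimination. The reactant, `C[S@@:4](=[O:8])[CH2:6][CH:3]1CCCC1`, is a sulfoxide whose sulfur S4, drawn as a stereocentre, carries a methyl group, the oxygen O8 and the methylene carbon C6. C6 is attached to C3, a member of a saturated ring of five carbons, and C3 bears H3. H3 passes from C3 to O8. S4 parts from C6, S4-O8 drops to a single bond, and C3-C6 rises to a double bond. One product, `C[S:4][OH:8]`, is methanesulfenic acid, with S4 between the methyl group and O8, and the former H3 on O8. The other, `[CH2:6]=[C:3]1CCCC1`, is methylenecyclopentane, with C6 as a methylene end on the ring atom C3. The level is B3LYP-D3(BJ)/def2-SVP throughout, and the kind of energy is electronic; barriers are heights above the reactant at its lowest located minimum; no structure was relaxed in a solvent model: each such model acts on the gas-phase geometries as they are. For this step the calculation gives a barrier of 24.0 kcal/mol in the gas phase and of 25.9 kcal/mol in a conductor-like polarizable continuum model of toluene: a change of +1.9 kcal/mol. Taking the 106 counted steps of the class together, the shifts centre on a median of +1.1 kcal/mol, with eight of ten inside +0.4 kcal/mol to +1.6 kcal/mol; this step is one of the counted; it lies above that span. With a further step of the class in view, add 1.1 kcal/mol to the value in the gas phase, and the result estimates that step's barrier in the conductor-like model of toluene, in most cases within 0.7 kcal/mol, the span's greatest distance from the median; the margin tells how well the one medium's barrier can stand in for the other's, nothing on the continuum model's accuracy; the margin of this class is larger than half of its median shift (0.7 kcal/mol against 1.1 kcal/mol): in eight of ten counted steps the barrier shifts the same way, by +0.4 kcal/mol at one end and +1.6 kcal/mol at the other. Taking this step as the case, 24.0 kcal/mol plus 1.1 kcal/mol is 25.1 kcal/mol; the barrier computed in the conductor-like model of toluene is 25.9 kcal/mol; the gap, 0.8 kcal/mol, lies outside the margin; had nothing been added, 1.9 kcal/mol would lie between the two.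

How often such an estimate holds was counted on some computed cases of the class; for further cases it may hold less often.

With the geometries unchanged, a better level, ωB97M-V/def2-TZVP, gives this step a gas-phase barrier of 37.4 kcal/mol.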